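What sits on the reacting atoms? The azomethine ylide `C/[N+:2]([CH2-:3])=[CH:4]\[C:8](C)=O` has two carbon ends around N2, which also bears a methyl group. C3 is a methylene end that carries hydrogens alone and is drawn with the minus charge, while N2 has the plus charge. C4 carries one hydrogen and the acetyl group, joined through C8. The alkyne `c1cc(C[C:7]#[CH:5])co1` has two ends as well. C5 carries one hydrogen. C7 carries a methylene group linked to a furan ring, the furylmethyl arm.

What has to be decided? Which end meets which. Two pairings exist, and each forms two bonds. In the path named substituted carbon at substituted carbon, C4-C7 forms and C3-C5 forms, as in `C/[N+:2]([CH2-:3])=[CH:4]\[C:8](C)=O.c1cc(C[C:7]#[CH:5])co1>>C[N:2]1[CH2:3][CH:5]=[C:7](Cc2ccoc2)[C@@H:4]1[C:8](C)=O`. In the path named substituted carbon at unsubstituted carbon, C4-C5 forms and C3-C7 forms, giving `C[C:8](=O)[C@H:4]1[CH:5]=[C:7](Cc2ccoc2)[CH2:3][N:2]1C`. In both, the triple bond between C5 and C7 drops to a double bond, and the double bond between N2 and C4 drops to a single bond. In `C[C:8](=O)[C@H:4]1[C:7](Cc2ccoc2)=[CH:5][CH2:3][N:2]1C` the arm-bearing C7 is bonded directly to C4, while in the other product C5 stands between them.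

What should the structures lead one to expect? The forecaster thought that the acetyl group would make C4 the less open end of the ylide and the less nucleophilic one. It reasoned that the furylmethyl arm would act as a block at C7, leaving C5 as the open end with the larger frontier orbital weight. Pairing C4 with C5 and C3 with C7 should then keep the two groups apart. In the rival pairing, the acetyl group and the arm should come into contact on neighbouring atoms, and the forecaster judged that this contact would set the order of the barriers. The forecaster expected that the substituted carbon at unsubstituted carbon path would have the lower barrier.

Energies come next: here the level is ωB97M-V/def2-TZVP//B3LYP-D3(BJ)/def2-SVP in the gas phase, energies are told in electronic energy and a barrier is measured from the separated molecules, save where something else is named. The blind forecast that the substituted carbon at unsubstituted carbon path would have the lower barrier does not hold: the barrier in electronic energy above the separated molecules at ωB97M-V/def2-TZVP//B3LYP-D3(BJ)/def2-SVP in the gas phase on the substituted carbon at substituted carbon path, 4.1 kcal/mol, and that on the substituted carbon at unsubstituted carbon path, 3.8 kcal/mol, are about the same.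

How far apart are the two paths? The barrier in electronic energy above the separated molecules at ωB97M-V/def2-TZVP//B3LYP-D3(BJ)/def2-SVP in the gas phase of the substituted carbon at unsubstituted carbon path and that of the substituted carbon at substituted carbon path lie 0.3 kcal/mol apart, which counts as about the same. Can one path be named from that? The substituted carbon at unsubstituted carbon path and the substituted carbon at substituted carbon path lie too close to name a winner.

What do the two saddle points look like? Both transition states are s-cis at the acetyl group. One saddle point shows C4-C7 at 2.59 Å and C3-C5 at 2.24 Å at the transition state of the substituted carbon at substituted carbon path. The other shows C4-C5 at 2.47 Å and C3-C7 at 2.29 Å at the transition state of the substituted carbon at unsubstituted carbon path.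

What of the electrons? A distance says where two atoms stand; how far each new bond has come needs a second measure, and here by bond order is meant the Wiberg bond order in the IAO basis, at B3LYP-D3(BJ)/def2-SVP. C4-C7 stands at 19% of its change in bond order at the transition state of the substituted carbon at substituted carbon path, and C3-C5 stands at 28% of its change in bond order. C4-C5 stands at 21% of its change in bond order at the transition state of the substituted carbon at unsubstituted carbon path, and C3-C7 stands at 27% of its change in bond order.

Where on the path does that place the saddle points? The transition state is early in both paths.

And the products? The reaction energy in electronic energy between the separate, relaxed molecules of the two sides at ωB97M-V/def2-TZVP//B3LYP-D3(BJ)/def2-SVP in the gas phase on the substituted carbon at substituted carbon path, -77.4 kcal/mol, and that on the substituted carbon at unsubstituted carbon path, -76.7 kcal/mol, are about the same.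

One check remains: what do the energies at the level of the geometries give? The barrier in electronic energy above the separated molecules at B3LYP-D3(BJ)/def2-SVP in the gas phase on the substituted carbon at substituted carbon path, 0.0 kcal/mol, and that on the substituted carbon at unsubstituted carbon path, 0.7 kcal/mol, are about the same.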